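`C=[C:9]([C:7](C)=O)[C:6](C)=[C:4](C)C`

You have an acetyl group on C9, a methyl group on C6 and two methyl groups on C4, and here is this step as drawn: `C=[C:9]([C:7](C)=O)[C:6](C)=[C:4](C)C>>C=[C:9]=[C:6](C)[C:4](C)(C)[C:7](C)=O`. By its class are meant the steps of two public data sets, computed anew, that share its pattern of bonds formed, broken and changed in order between the same elements.

What is the reactant? Read along the chain from its methylene end. The terminal methylene carbon is double-bonded to C9, C9 is singly bonded to C6, and C6 is double-bonded to C4. Those four carbons make up a conjugated diene. C7 is the carbonyl carbon of the acetyl group: it bears the oxygen through a double bond, a methyl group, and its single bond to C9. Look at the four labelled carbons and count their hydrogens: there are none. Every hydrogen in the molecule sits on a methyl group or on the methylene end, and none of them takes part in the change.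

Which bonds change? The acetyl group leaves C9 and arrives on C4, at the far end of the three-carbon stretch that runs through C6. So C7-C9 breaks and C7-C4 forms. The carbon skeleton answers by shifting its double bond: C6-C4 drops to a single bond, and C9-C6 rises to a double bond. How many atoms take part in the shift? Four: at the saddle point C4, C6, C7 and C9 form a ring of four atoms.

And what is new in the product? It is an allene that carries a ketone: C9 has double bonds to the methylene carbon and to C6, and C4 bears the acetyl group beside its two methyl groups and C6.

Counted from the minimum at the reactant end of the path: electronic energies, gas phase, geometries from B3LYP-D3(BJ)/def2-SVP throughout. This step's barrier is 73.1 kcal/mol at B3LYP/def2-SVP and 72.7 kcal/mol at B3LYP-D3(BJ)/def2-SVP: it moves by -0.4 kcal/mol. Over 808 steps of the class, computed alike, that change has a median of -0.4 kcal/mol; its middle eight tenths run from -1.4 kcal/mol to +0.4 kcal/mol: this step lies inside that span. A small median move, -0.4 kcal/mol: what counts on a next step of this class computed alike is the allowance, 1.0 kcal/mol around the barrier at B3LYP/def2-SVP with the median added: it held in eight of ten or more of these steps. For this step the sum is 72.7 kcal/mol and the barrier at B3LYP-D3(BJ)/def2-SVP 72.7 kcal/mol: 0.0 kcal/mol apart, within the allowance; taken as it is, the barrier at B3LYP/def2-SVP misses that at B3LYP-D3(BJ)/def2-SVP by 0.4 kcal/mol; this step is one of the 808 steps counted.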